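`O=[C:4]1[CH2:2][C@:5](c2ccccc2)(c2ccncc2)[O:1]1`

I start with what sits where. C5 carries a phenyl ring and a pyridyl ring, and it is bonded to the ring oxygen O1. C2 is its neighbour in the ring, a plain methylene with two hydrogens. C4 is the carbonyl carbon: it has a double bond to an oxygen outside the ring and single bonds to O1 and C2. Going round, I count O1, C4, C2 and C5. That is a four-membered ring. C5 is drawn as a stereocentre. The nitrogen of the pyridyl ring is part of none of the bonds that change. No formal charges are drawn on either side. Now I write the step down: `O=[C:4]1[CH2:2][C@:5](c2ccccc2)(c2ccncc2)[O:1]1>>O=[C:4]=[O:1].c1ccc([C:5](c2ccncc2)=[CH2:2])cc1`.

The step drawn here, read from left to right, is a loss of carbon dioxide from a beta-lactone ([2+2] cycloreversion to an alkene).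

I read the drawing again. C4 leaves with both of its oxygens, O1 included. C2 and C5 stay behind as an alkene, with both rings still on C5. C2-C4 breaks. C5-O1 breaks. C2-C5 rises to a double bond, and O1-C4 rises to a double bond. C5 is a stereocentre no longer. I will follow the two breaking bonds by their lengths and orders. Charges are IAO charges and bond orders are Wiberg bond orders in the IAO basis.

What should these structures do? The forecaster reasoned that stretching C5-O1 would build positive charge on C5. It expected the phenyl ring to spread that charge, and the pyridyl ring should do so more weakly. The forecaster pictured the negative charge on the fragment made of O1 and C4. It argued that C2-C4 would have no comparable help at a plain methylene. The forecaster concluded that C5-O1 would lengthen ahead of C2-C4. The forecaster reasoned that a downhill step with this charge help would put the transition state near the middle of the path. It expected a single stage, one continuous descent from the transition state to the products. The forecaster reasoned that the two aryl groups would keep the barrier moderate.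

Those are the expectations. Now I walk the path, and from here on I need energies. What follows is electronic energy at B3LYP-D3(BJ)/def2-SVP in the gas phase wherever nothing else is named, with each barrier counted from the minimum at the reactant end of the path.

I keep my eyes on the two ring bonds and take a point on the climb. At 27% of the stretch of the path in which the bonds change the electronic energy at B3LYP-D3(BJ)/def2-SVP in the gas phase is 19.7 kcal/mol above the minimum at the reactant end of the path, with C2-C4 at 1.53 Å (bond order 0.91), C5-O1 at 1.94 Å (0.56).

Next I want the top of the path. Where does the transition state lie? The transition state comes at 57% of the stretch of the path in which the bonds change. On the place of the saddle point, the blind forecast that the transition state would be central holds: judged by how far the bond changes have come, the transition state is central.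

How high is it? The calculation gives a 28.9 kcal/mol barrier in electronic energy above the minimum at the reactant end of the path at B3LYP-D3(BJ)/def2-SVP in the gas phase. Beside it stands a 36.4 kcal/mol barrier in electronic energy above the minimum at the reactant end of the path at ωB97M-V/def2-TZVP//B3LYP-D3(BJ)/def2-SVP in the gas phase. The blind forecast of 31.0 kcal/mol for the barrier in electronic energy above the minimum at the reactant end of the path at B3LYP-D3(BJ)/def2-SVP in the gas phase was 2.1 kcal/mol too high.

Now the question I care about most. Do the two ring bonds change together or one after the other? I take each bond on its own. C5-O1 reaches half of its change at 36% of the stretch of the path in which the bonds change. C2-C4 reaches half of its change at 67% of that stretch. I check the same thing at the saddle point. At the transition state, C5-O1 is further along than C2-C4. The blind forecast that C5-O1 would change before C2-C4 along the path holds: along the path C5-O1 changes before C2-C4.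

And the shape of the whole path? The forecast that the path would run in one stage holds: the path has a single stage.

One more look at the two ring bonds, this time on the far side of the saddle point. At 95% of the stretch of the path in which the bonds change the electronic energy at B3LYP-D3(BJ)/def2-SVP in the gas phase is 4.6 kcal/mol above the minimum at the reactant end of the path, with C2-C4 at 2.20 Å (bond order 0.11), C5-O1 at 2.50 Å (0.01). The point at 95% of that stretch is not the path's end: its energy stands 22.0 kcal/mol above the minimum at the product end of the path. The step has a reaction energy in electronic energy between the minima at the two ends of the path at B3LYP-D3(BJ)/def2-SVP in the gas phase that comes to -17.4 kcal/mol.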